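Which bonds change between the two sides of the step `CC(C)C[C:5](=[O:7])[CH:3]=[C:4]=[O:10].C1C[C:8](=[O:6])C1>>CC(C)C[C:5]1=[CH:3][C:4](=[O:10])[O:6][C:8]2(CCC2)[O:7]1`, and what stands on each side?

O7-C8 and C4-O6 have to be made, while C8-O6, O7-C5 and C3-C4 each drops to a single bond. The step drawn here, read from left to right, is a [4+2] cycloaddition of an alpha-oxoketene with a carbonyl compound to a 1,3-dioxin-4-one.

The left side holds two separate molecules. The first, `CC(C)C[C:5](=[O:7])[CH:3]=[C:4]=[O:10]`, is an open chain with an isobutyl group at its far end. In it, C5 is a ketone carbon with O7 as its oxygen and the isobutyl group as its carbon substituent. C3 carries one hydrogen and stands between that ketone carbon and the ketene carbon C4, which bears O10. The second molecule, `[O:6]=[C:8]1CCC1`, is cyclobutanone, a ketone whose carbonyl group belongs to a four-membered ring. Its carbonyl carbon is C8 and its oxygen is O6.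

The right side holds one molecule, `CC(C)C[C:5]1=[CH:3][C:4](=[O:10])[O:6][C:8]2(CCC2)[O:7]1`. It contains a six-membered ring and a four-membered ring that share one carbon atom. That shared atom is C8, which now carries two oxygens, O6 and O7. C5-C3 rises to a double bond, with the isobutyl group on C5 and the hydrogen on C3. C4 and its oxygen O10 now form an ester group with O6.

The class is one in which two molecules become one; the two reaction energies told here are taken between the separate, relaxed molecules of the two sides, as the product side's energy less the reactant side's; the geometries, the harmonic frequencies and the energies all come from one level, B3LYP-D3(BJ)/def2-SVP in the gas phase; free energies are for ideal gases at 298.15 K, each species at 1 atm. This step's reaction energy: -30.9 kcal/mol in electronic energy, -10.2 kcal/mol in free energy; the correction is +20.7 kcal/mol. The entropy term alone comes to +16.8 kcal/mol: the product is one molecule where two moved and turned freely, and that motion is now vibration; beside the entropy term stands +3.9 kcal/mol of zero-point energy and thermal enthalpy. For the 22,021 computed steps of whatever class in which two molecules become one, the largest with 28 non-hydrogen atoms, around a median of +18.1 kcal/mol, four in five of the corrections lie from +16.1 kcal/mol to +19.7 kcal/mol; so a step of no known class is estimated by its electronic reaction energy plus 18.1 kcal/mol, with 2.0 kcal/mol as the margin. That margin comes from the classes counted, most of them cycloadditions, and does not hold for every class: many steps that join two molecules add only about 15 kcal/mol. Narrowed to this class (473 counted steps) the median correction is +19.7 kcal/mol and four in five fall between +18.8 kcal/mol and +20.5 kcal/mol; the step told here stands over that range. The finer rule puts the reaction energy in free energy of a further step of the class at its electronic reaction energy plus 19.7 kcal/mol, margin 0.9 kcal/mol, that range's farthest reach from its median; such a margin covers the correction alone and says nothing of how accurate either reaction energy is. This step by the coarser rule: -12.8 kcal/mol, against -10.2 kcal/mol from the calculation, a gap of 2.6 kcal/mol, outside that rule's margin of 2.0 kcal/mol. The class's rule yields -30.9 kcal/mol plus 19.7 kcal/mol, that is -11.2 kcal/mol, and leaves 1.0 kcal/mol to the computed -10.2 kcal/mol: outside the class's margin of 0.9 kcal/mol; the nearer estimate is the class's.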